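`C/[CH:2]=[CH:9]/[CH:3]=[CH:8]/Cl.FC(F)[CH:4]=[O:7]`

The question is what changing the group on C4 of the aldehyde from difluoromethyl to oxazol-2-yl does to the barrier and the transition state of its addition to the diene.

The diene `C/[CH:2]=[CH:9]/[CH:3]=[CH:8]/Cl` carries a methyl group on C2 and a chlorine on C8, its two end carbons. The aldehyde carbon C4 bears the group that varies: difluoromethyl in `O=CC(F)F`, oxazol-2-yl in `O=Cc1ncco1`. For the difluoromethyl member the reaction is drawn as `C/[CH:2]=[CH:9]/[CH:3]=[CH:8]/Cl.FC(F)[CH:4]=[O:7]>>C[C@@H:2]1[CH:9]=[CH:3][C@H:8](Cl)[C@H:4](C(F)F)[O:7]1`. Two bonds form, C8-C4 and C2-O7, and a ring of six atoms closes. C4-O7, C2-C9 and C3-C8 drop to single bonds, and C3-C9 rises to a double bond. The varied group sits directly on an atom that gains a bond.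

The forecaster reasoned that whatever makes C4 more electrophilic should lower the barrier. It thought that the saturated difluoromethyl group would pull density from C4 and leave the free aldehyde unstabilised by conjugation. It thought that conjugation with the oxazol-2-yl ring would stabilise the free aldehyde and blunt the electrophilicity of C4. The forecaster expected the difluoromethyl member to have the lower barrier and guessed a figure for the gap.

Here the level is ωB97M-V/def2-TZVP//B3LYP-D3(BJ)/def2-SVP in the gas phase, energies are told in electronic energy and a barrier is measured from the separated molecules, save where something else is named. The blind forecast that the difluoromethyl member would have the lower barrier holds: the barrier in electronic energy above the separated molecules at ωB97M-V/def2-TZVP//B3LYP-D3(BJ)/def2-SVP in the gas phase for the oxazol-2-yl member, 20.6 kcal/mol, is higher than that for the difluoromethyl member, 19.2 kcal/mol. On the size of the difference, the blind forecast of 2.5 kcal/mol for the gap by which the difluoromethyl member would lie below the other, both barriers taken in electronic energy above the separated molecules at ωB97M-V/def2-TZVP//B3LYP-D3(BJ)/def2-SVP in the gas phase, came out 1.1 kcal/mol too large, which counts as a hit. With oxazol-2-yl in place of difluoromethyl on C4, the barrier in electronic energy above the separated molecules at ωB97M-V/def2-TZVP//B3LYP-D3(BJ)/def2-SVP in the gas phase of the oxazol-2-yl member lies 1.4 kcal/mol above that of the difluoromethyl member.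

Now to each transition state. For what follows, by bond order is meant the Wiberg bond order in the IAO basis, by charge the IAO charge, at B3LYP-D3(BJ)/def2-SVP. The varied group stands on C4. The bond to ask about next is C8-C4, the new bond at that carbon. In the optimised structures, C8-C4 at the transition state of the difluoromethyl member, 2.02 Å, is shorter than that bond at the transition state of the oxazol-2-yl member, 2.09 Å. The partner bond C2-O7 closes at the oxygen of the same carbonyl. At that oxygen, C2-O7 at the transition state of the oxazol-2-yl member, 1.95 Å, is shorter than that bond at the transition state of the difluoromethyl member, 2.09 Å. C8-C4 and C2-O7 are about equally far along at the transition state of the oxazol-2-yl member. As for the position on the path, the transition state is central in both members.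

The charges come next. On the carbonyl oxygen, the charge on O7 at the transition state of the oxazol-2-yl member, -0.44 e, is more positive than that at the transition state of the difluoromethyl member, -0.47 e. At the three carbons of the new bonds, the two members are about the same in the charge on C8, the charge on C2 and the charge on C4, all at the transition state. Where the step ends, the reaction energy in electronic energy between the separate, relaxed molecules of the two sides at ωB97M-V/def2-TZVP//B3LYP-D3(BJ)/def2-SVP in the gas phase for the difluoromethyl member, -34.5 kcal/mol, is lower than that for the oxazol-2-yl member, -27.7 kcal/mol.

Does the distance at the transition state go along with the barrier here?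

In this pair the lower barrier in electronic energy above the separated molecules at ωB97M-V/def2-TZVP//B3LYP-D3(BJ)/def2-SVP in the gas phase goes with the shorter C8-C4 distance at the transition state.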